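The bonds we have to change are the ones in `C[C:5]1(C)[CH2:7][O:2][C@H:6]1O>>C[C:5](C)=[CH:6]O.[O:2]=[CH2:7]`, so let us go through them by label. C5-C7 breaks and C6-O2 breaks. C5-C6 rises to a double bond, and C7-O2 rises to a double bond. That makes two bonds that break, and no pair of atoms that stood apart becomes joined. In the drawing, C5, C7, O2 and C6 make up a ring of four atoms, with two methyl groups on C5 and a hydroxyl group on C6. We pull that ring apart: C7 leaves with O2 as `C=O`, and C5 stays joined to C6 in `CC(C)=CO`.

At the saddle point the reacting atoms form a ring of four atoms. The saddle point and the minima on both sides were optimised at B3LYP-D3(BJ)/def2-SVP, with gas phase as the medium, and every other level we take up is a single point on those geometries. So we have three questions on the board. How high does this saddle point stand? What does the reaction energy come to? And how far do these two numbers differ from level to level, with the structures held as they are?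

Let us fix our convention: barriers are counted from the minimum at the reactant end of the path; unless something else is named they are given in electronic energy, in the gas phase, at B3LYP-D3(BJ)/def2-SVP. The optimised structures give a 55.9 kcal/mol barrier in electronic energy above the minimum at the reactant end of the path at B3LYP-D3(BJ)/def2-SVP in the gas phase. For the step as a whole we write down a 7.8 kcal/mol reaction energy in electronic energy between the minima at the two ends of the path at B3LYP-D3(BJ)/def2-SVP in the gas phase.

Nothing in the structures moves from here on, and we take the levels one functional after another. We begin with B3LYP/def2-SVP. This single point brings a 56.4 kcal/mol barrier in electronic energy above the minimum at the reactant end of the path at B3LYP/def2-SVP//B3LYP-D3(BJ)/def2-SVP in the gas phase. Its figure for the step as a whole is a 5.3 kcal/mol reaction energy in electronic energy between the minima at the two ends of the path at B3LYP/def2-SVP//B3LYP-D3(BJ)/def2-SVP in the gas phase. In electronic energy in the gas phase, the change from B3LYP-D3(BJ)/def2-SVP to B3LYP/def2-SVP//B3LYP-D3(BJ)/def2-SVP moves the barrier, counted from the minimum at the reactant end of the path, by 0.5 kcal/mol, which counts as about the same.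

Now we change functional and basis set at once and go to M06-2X/def2-TZVP. Here our board carries a 58.6 kcal/mol barrier in electronic energy above the minimum at the reactant end of the path at M06-2X/def2-TZVP//B3LYP-D3(BJ)/def2-SVP in the gas phase. Beside it we put a 12.3 kcal/mol reaction energy in electronic energy between the minima at the two ends of the path at M06-2X/def2-TZVP//B3LYP-D3(BJ)/def2-SVP in the gas phase. In electronic energy in the gas phase, the change from B3LYP-D3(BJ)/def2-SVP to M06-2X/def2-TZVP//B3LYP-D3(BJ)/def2-SVP raises the barrier, counted from the minimum at the reactant end of the path, by 2.8 kcal/mol.

The remaining level on our list is ωB97M-V/def2-TZVP. Its single point yields a 57.8 kcal/mol barrier in electronic energy above the minimum at the reactant end of the path at ωB97M-V/def2-TZVP//B3LYP-D3(BJ)/def2-SVP in the gas phase. For the two ends we note a 12.7 kcal/mol reaction energy in electronic energy between the minima at the two ends of the path at ωB97M-V/def2-TZVP//B3LYP-D3(BJ)/def2-SVP in the gas phase. In electronic energy in the gas phase, the change from B3LYP-D3(BJ)/def2-SVP to ωB97M-V/def2-TZVP//B3LYP-D3(BJ)/def2-SVP raises the barrier, counted from the minimum at the reactant end of the path, by 1.9 kcal/mol.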